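Student: In `C[C:3](=[O:1])C(=O)C[CH:6]=O`, what happens on the way to the lactone `CC1OC(=O)CC1=O`, and how high is the hill?

Start with what the drawing shows. C3 is a ketone carbon that carries a methyl group and the oxygen O1, and its other neighbour is a second ketone carbon. A methylene group links that second ketone to C6, the aldehyde carbon, which carries H6. With labels the step is `C[C:3](C(=O)C[CH:6]=O)=[O:1]>>C[CH:3]1C(=O)C[C:6](=O)[O:1]1`. In the product O1 sits between C3 and C6 inside a five-membered ring, and the former H6 sits on C3. So C6-O1 forms, C3-H6 forms, and C6-H6 breaks. C3-O1 drops to a single bond. The four reacting atoms C6, H6, C3 and O1 make a ring of four atoms at the transition state.

What would one expect from the structures alone? A forecaster reasoned that H6 would travel as a hydride from the aldehyde carbon to the ketone carbon. It reasoned that no catalyst or second molecule is there to help, so the barrier should be large. The forecaster argued that O1 leaning toward C6 would make H6 more hydridic, and that C3 would become a better acceptor as this happened. It concluded that ring closure would come first and that the hydrogen would move afterwards. The forecaster pictured two phases around one saddle, and it expected that saddle to lie roughly midway.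

Now to the computed path. A word on conventions: what follows is electronic energy at B3LYP-D3(BJ)/def2-SVP in the gas phase wherever nothing else is named, with each barrier counted from the minimum at the reactant end of the path. Also, bond orders are Wiberg bond orders in the IAO basis.

The place to look is the top of the hill, where H6 sits between its two carbons. The climb to it comes out as a 58.5 kcal/mol barrier in electronic energy above the minimum at the reactant end of the path at B3LYP-D3(BJ)/def2-SVP in the gas phase. A single-point energy on the same geometry gives a 58.7 kcal/mol barrier in electronic energy above the minimum at the reactant end of the path at ωB97M-V/def2-TZVP//B3LYP-D3(BJ)/def2-SVP in the gas phase. On the height, then, the blind forecast of 42.0 kcal/mol for the barrier in electronic energy above the minimum at the reactant end of the path at B3LYP-D3(BJ)/def2-SVP in the gas phase was 16.5 kcal/mol too low.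

Where along the bond changes does this saddle stand? The calculation finds that the transition state comes at 36% of the stretch of the path in which the bonds change. Concerning its position, the blind forecast that the transition state would be central holds: judged by how far the bond changes have come, the transition state is central.

Next, ask which of the two bonds at C6 is further on there. At the saddle, C6-H6 is further along than C6-O1 at the transition state. As to the sequence, the blind forecast that C6-O1 would change before C6-H6 along the path does not hold: along the path C6-H6 changes before C6-O1.

Past the saddle, look at where H6 stands and how close O1 has come to C6: at 49% of the stretch of the path in which the bonds change the electronic energy at B3LYP-D3(BJ)/def2-SVP in the gas phase is 48.1 kcal/mol above the minimum at the reactant end of the path, with C3-H6 at 1.21 Å (bond order 0.74), C6-O1 at 1.90 Å (0.50), C6-H6 at 1.83 Å (0.08).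

Does the path pause anywhere between hydrogen transfer and ring closure? The blind forecast that the path would run in two stages does not hold: the path has a single stage.

What remains to watch is the distance between O1 and C6 as the lactone ring settles. Close to the product end, at 97% of the stretch of the path in which the bonds change the electronic energy at B3LYP-D3(BJ)/def2-SVP in the gas phase is 3.3 kcal/mol above the minimum at the reactant end of the path, with C3-H6 at 1.11 Å (bond order 0.89), C6-O1 at 1.46 Å (0.90), C6-H6 at 2.19 Å (0.00).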